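Let us begin with what the forecaster had on the board and what it lacked. It saw the structures, the bonds that change, the level and the medium. The numbers of the calculation stayed hidden from it. We write the same starting point up now: `FC(F)(F)[C:8]([CH:10]=[C:9]=[O:5])=[O:3].COC(=O)[CH:6]=[O:4]>>COC(=O)[C@@H:6]1[O:3][C:8](C(F)(F)F)=[CH:10][C:9](=[O:5])[O:4]1`. The step drawn here, read from left to right, is a [4+2] cycloaddition of an alpha-oxoketene with a carbonyl compound to a 1,3-dioxin-4-one. Partner A is `[O:5]=[C:9]=[CH:10][C:8](=[O:3])C(F)(F)F`, which bears O3, O5, C8, C9 and C10, and partner B is `COC(=O)[CH:6]=[O:4]`, which bears O4 and C6.

We take the drawing one bond at a time. Two bonds form, O3-C6 and C9-O4. O3-C8 drops to a single bond, C8-C10 rises to a double bond, C10-C9 drops to a single bond, and C6-O4 drops to a single bond. The trifluoromethyl group stays on C8, and the ester group stays on C6. The product, `COC(=O)[C@H]1OC(=O)C=C(C(F)(F)F)O1`, holds a six-membered ring.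

Now the forecaster's line of thought, which starts from the ketene. The forecaster reasoned that the central ketene carbon C9 would be the most electrophilic site in the system. It expected the acyl group with its trifluoromethyl group to sharpen that electrophilicity further. The forecaster thought the lone pair on O4 should reach toward C9. The forecaster judged O3 to be a modest nucleophile, so O3-C6 should still be long at the transition state, while C9-O4 should be well developed there. The forecaster judged the ketene to be reactive and the pairing of electrophile and nucleophile to be well matched, and it expected a low barrier from the separated molecules. It expected the ketene framework to be only modestly bent and the transition state to sit early on the path toward product.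

We turn to the optimised saddle point, which has a single imaginary frequency of 219i cm-1, and the path runs in one stage. Take the bond from O4 to the ketene carbon, where the optimised structure has C9-O4 at 1.99 Å at the transition state. The forecast of 1.85 Å for C9-O4 came out 0.14 Å too short, which counts as a hit. The other new bond appears as O3-C6 at 2.07 Å. The forecast of 2.45 Å for O3-C6 came out 0.38 Å too long. For scale, the closed ring has C9-O4 at 1.39 Å at the product end of the path and O3-C6 at 1.43 Å.

How high is the climb? Barriers are counted from the separated molecules; unless something else is named they are given in electronic energy, in the gas phase, at ωB97M-V/def2-TZVP//B3LYP-D3(BJ)/def2-SVP. The calculation gives a barrier of 6.0 kcal/mol in electronic energy above the complex of the two partners at ωB97M-V/def2-TZVP//B3LYP-D3(BJ)/def2-SVP in the gas phase. On the geometries optimised at B3LYP-D3(BJ)/def2-SVP, the saddle point's and those of the minima on both sides, the barrier in electronic energy above the separated molecules in the gas phase comes to 2.8 kcal/mol at ωB97X-D/6-311+G(d,p), 3.5 kcal/mol at ωB97X-D/def2-TZVP and 0.5 kcal/mol at ωB97M-V/def2-TZVP. The blind forecast of 9.5 kcal/mol for the barrier in electronic energy above the separated molecules at ωB97M-V/def2-TZVP//B3LYP-D3(BJ)/def2-SVP in the gas phase came out 9.0 kcal/mol too high. At the other end of the path we write down a reaction energy in electronic energy between the separate, relaxed molecules of the two sides at ωB97M-V/def2-TZVP//B3LYP-D3(BJ)/def2-SVP in the gas phase that comes to -30.6 kcal/mol.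

What do the two molecules pay at the saddle point? Here the electronic distortion energy of partner B at B3LYP-D3(BJ)/def2-SVP in the gas phase, 3.6 kcal/mol, is smaller than that of partner A, 14.9 kcal/mol. Next on the board comes an electronic interaction energy of -25.2 kcal/mol between the two distorted partners at the transition state at B3LYP-D3(BJ)/def2-SVP in the gas phase. The frontier orbitals follow, taken in both directions across the pair. We note a gap of 5.2 eV from the HOMO of partner B to the LUMO of partner A at B3LYP-D3(BJ)/def2-SVP, alongside a gap of 5.4 eV from the HOMO of partner A to the LUMO of partner B at B3LYP-D3(BJ)/def2-SVP.

How far along are the bonds at the saddle point? The bond orders are of Wiberg's kind, in the IAO basis and the charges are IAO charges, at B3LYP-D3(BJ)/def2-SVP. Among the drawn bonds of the two molecules we find O3-C8 with a bond order of 1.54 at the transition state and C6-O4 with a bond order of 1.65. The new bonds stand at O3-C6 with a bond order of 0.24 and C9-O4 with a bond order of 0.27. The two forming bonds have made 25% of their change in bond order on average, with a synchronicity of 0.94 at the transition state. The blind forecast that the transition state would be early holds: the saddle point is early.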